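Notes to self on this one step: `FC(F)(F)[C@@H](c1c(NCc2ccco2)cc(c(c1)S(=O)(=O)NC)Cl)[OH:5].c1c(N(C)C)cc[n+:8]([C:9](C)=O)c1.CC([O-:4])=O>>o1cccc1CNc1c(cc(c(c1)Cl)S(=O)(=O)NC)[C@@H]([O:5][C:9](C)=O)C(F)(F)F.O=C(C)[OH:4].c1(cc[n:8]cc1)N(C)C`

The forecaster thought of the acetyl dimethylaminopyridinium as a very strong electrophile. It reasoned that O5 would attack C9 while acetate removed H5 and the neutral aminopyridine left C9, all through one transition state. In the gas phase the forecaster expected acetate to sit tightly against the hydroxyl group and the cationic ring. That tight contact should raise the barrier somewhat, since the charges would have to reorganise. The forecaster argued that the overall neutralisation of charge should make the step strongly downhill, and that the strength of the electrophile should keep the barrier down. The trifluoromethyl group was thought to pull two ways. It should make the hydroxyl proton more acidic, and it should also weaken the oxygen as a nucleophile.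

For the transition state the forecaster expected C9-N8 to be stretched but unbroken, on the reasoning that the pyridine should leave mostly after the new carbon-oxygen bond had developed. It expected O5-H5 to be substantially elongated, since the weakly nucleophilic oxygen would need considerable alkoxide character before attacking. The proton should sit near the middle between O5 and the acetate oxygen O4, slightly on the acetate side.

What happens here is an acyl transfer from an acyl pyridinium ion to an alcohol, with a carboxylate taking the proton.

A neural network potential named OrbMol v2 produced both geometries and energies. The potential aims to copy ωB97M-V/def2-TZVPD. A small network taught on like steps at the potential's target DFT level adjusted the electronic energies and left the geometries unchanged.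

Conventions for these notes: gas-phase electronic energy is meant, counted from the starting minimum; at the reactant end the molecules form one complex.

The energy balance of the step is an energy change of -16.5 kcal/mol from start to end of the path, with the products together as one complex. For the climb, the computation yields an activation barrier of 17.6 kcal/mol. Just one starting conformer and arrangement of the partners was followed.

The blind forecast of 11.0 kcal/mol for the barrier ended up 6.6 kcal/mol too low.

Now the geometry, with the labels spelled out once. O5 is the hydroxyl oxygen of the substrate and H5 its hydrogen, C9 is the acetyl carbon, N8 is the ring nitrogen of the pyridinium, and O4 is an oxygen of acetate. GFN2-xTB gave the Wiberg bond orders.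

The bond to the leaving pyridine comes next: the reactants have C9-N8 at 1.46 Å at the reactant end, and the saddle point has C9-N8 at 1.60 Å at the transition state.

The forecast of 1.62 Å for C9-N8 proved 0.02 Å too long.

That same picture carries C9-N8 with a bond order of 0.72.

On the ester side, the saddle point shows an O5-C9 distance of 1.69 Å in the transition state and O5-C9 with a bond order of 0.55. The ester product has O5-C9 at 1.35 Å at the end of the path.

On the acetate side, the saddle point shows an H5-O4 distance of 1.01 Å at the transition state and H5-O4 with a bond order of 0.74. The acetic acid product has H5-O4 measuring 1.02 Å at the product end.

Now O5-H5. The saddle point shows O5-H5 with a bond order of 0.09. In length, the reactants have an O5-H5 length of 1.00 Å at the reactant end of the path, and the saddle point has O5-H5 measuring 1.61 Å at the transition state.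

The guess of 1.25 Å for O5-H5 proved 0.36 Å too short. Zero-point energy is left out of the electronic energies, while a hydrogen moves in this step. Not drawn is a hydrogen bond at the end, from the former H5 to N8. The drawing leaves out a hydrogen bond from a hydrogen on nitrogen that stays on its atom to an oxygen (two bonds from O4), present at all three points. The drawing leaves out a hydrogen bond from another hydrogen on nitrogen that stays on its atom to a carbonyl oxygen, present at the end. At the end of this path the pyridine has left the carbon; a shallow tetrahedral adduct on the way is not ruled out at the reference level.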